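`C[Si](C)(C)/[C:1]([CH3:5])=[CH:7]/[CH:4]=[O:2]`

I read the groups first. C1 carries a trimethylsilyl group and the methyl carbon C5. C1 is double-bonded to C7, and C7 is joined to the carbonyl carbon C4, which bears O2. H5 is one of the hydrogens on C5. The methyl group stands cis to the carbonyl group across the double bond between C1 and C7.

Here is the step as drawn: `C[Si](C)(C)/[C:1]([CH3:5])=[CH:7]/[CH:4]=[O:2]>>C[Si](C)(C)[C:1](=[CH2:5])/[CH:7]=[CH:4]\[OH:2]`. I fix the bonds now. H5-O2 forms. H5-C5 breaks. In the drawing, C5-C1 rises to a double bond and C7-C4 rises to a double bond. C1-C7 drops to a single bond and C4-O2 drops to a single bond.

The step drawn here, read from left to right, is a [1,5] sigmatropic shift of hydrogen from a methyl group, cis to the carbonyl group, to the oxygen of an enone or enal, giving a dienol.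

I set down what the forecaster thought. The forecaster reasoned that a hydrogen passed in a single cyclic motion would need no intermediate. It reasoned that the path would therefore run in one stage. It argued that the breaking of H5-C5 and the making of H5-O2 would go together. The forecaster thought the main cost would be the partial breaking of a strong carbon-hydrogen bond at C5. It thought the forming bond to O2 would repay only part of that cost. The trimethylsilyl group should trim the barrier only slightly. It guessed a value for the barrier from these costs. The forecaster judged that the dienol would be less stable than the starting enal. It concluded that the transition state should be late.

Now I follow the path. Unless the sentence names something else, read every energy as electronic energy at B3LYP-D3(BJ)/def2-SVP in the gas phase and every barrier as measured from the minimum at the reactant end of the path. By bond order is meant the Wiberg bond order in the IAO basis. In the calculation I watch H5 between C5 and O2: 8% into the stretch of the path in which the bonds change, the electronic energy at B3LYP-D3(BJ)/def2-SVP in the gas phase stands at 12.2 kcal/mol above the minimum at the reactant end of the path; H5-O2 is 1.78 Å long (bond order 0.06), H5-C5 is 1.10 Å long (0.86).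

Where does the transition state lie? The transition state comes at 43% of the stretch of the path in which the bonds change. The blind forecast that the transition state would be late does not hold: at the transition state the two forming and breaking bonds stand, on average, at 52% of their change in bond order; under 40% counts as early and over 60% as late, so it is central; the per cent of the stretch measures something else, the place on the way.

How high is it? The calculation gives a barrier of 30.6 kcal/mol at ωB97M-V/def2-TZVP//B3LYP-D3(BJ)/def2-SVP in the gas phase, in electronic energy, above the minimum at the reactant end of the path. I set the path's own figure beside it: a barrier of 27.8 kcal/mol at B3LYP-D3(BJ)/def2-SVP in the gas phase, in electronic energy, above the minimum at the reactant end of the path. The blind forecast of 33.0 kcal/mol for the barrier in electronic energy above the minimum at the reactant end of the path at B3LYP-D3(BJ)/def2-SVP in the gas phase came out 5.2 kcal/mol too high.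

Do H5-C5 and H5-O2 change together or one after the other? At the transition state, H5-C5 and H5-O2 are about equally far along. H5-C5 is half changed at 41% of the stretch of the path in which the bonds change, and H5-O2 is half changed at 43% of that stretch. The sequence: the blind forecast that the two bonds would change together along the path is left without a verdict here. As for the shape of the path, the forecast that the path would run in one stage holds: the path runs in one stage.

I turn again to H5, C5 and O2: 94% into the stretch of the path in which the bonds change, the electronic energy at B3LYP-D3(BJ)/def2-SVP in the gas phase stands at 13.5 kcal/mol above the minimum at the reactant end of the path; H5-O2 is 0.98 Å long (bond order 0.77), H5-C5 is 1.88 Å long (0.07).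

The path goes on beyond the point at 94% of that stretch: the energy there is still 4.0 kcal/mol above the minimum at the product end of the path. The calculation finds a 9.5 kcal/mol reaction energy at B3LYP-D3(BJ)/def2-SVP in the gas phase, in electronic energy, between the minima at the two ends of the path.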